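Take nothing on trust: start at the reactant end of the path, where no bond has started to change, and read the drawing itself. `CC/[CH:6]=[N+:4](/C)[O-:3].C=CC[CH:7]=[CH2:5]>>C=CC[C@@H:7]1[O:3][N:4](C)[C@H:6](CC)[CH2:5]1`

As drawn, from left to right, this step is a 1,3-dipolar cycloaddition of a nitrone to an alkene.

On the left, the nitrone has C6 joined to N4 by a double bond. C6 carries an ethyl group, and N4 carries a methyl group and a formal positive charge. O3 is bonded to N4 and carries a formal negative charge. In the other partner, C5 is a methylene end, doubly bonded to C7, and C7 carries the allyl group. That group ends in a second alkene without labels, and the same alkene appears unchanged on the right.

The right side holds a five-membered ring. Going round it, one meets O3, N4, C6, C5 and C7. Two bonds must form: C6-C5 and O3-C7. C6-N4 and C5-C7 each drop to a single bond. The formal charges on N4 and O3 are gone on the right. The ethyl group stays on C6, the methyl group on N4 and the allyl group on C7. The path treated here is the exo one, with the allyl group as the reference.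

Two conventions are needed from here on. Unless something else is named, an energy here is an electronic energy at B3LYP-D3(BJ)/def2-SVP in the gas phase and a barrier is counted from the complex of the two partners. Bond orders are Wiberg bond orders in the IAO basis.

How far apart do C6 and C5 stand on the climb, and O3 and C7? Once 25% of the stretch of the path in which the bonds change lies behind, the electronic energy at B3LYP-D3(BJ)/def2-SVP in the gas phase has come to 9.8 kcal/mol above the complex of the two partners; C6-C5 measures 2.49 Å (bond order 0.13), O3-C7 measures 2.39 Å (0.12).

Where does the summit of this climb lie? The transition state lies at 48% of the stretch of the path in which the bonds change.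

How high does it stand, asked at two levels? The calculation gives a 14.1 kcal/mol barrier above the complex of the two partners, in electronic energy at B3LYP-D3(BJ)/def2-SVP in the gas phase. Right beside it stands a 17.6 kcal/mol barrier above the complex of the two partners, in electronic energy at ωB97M-V/def2-TZVP//B3LYP-D3(BJ)/def2-SVP in the gas phase.

How far have C6-C5 and O3-C7 come at that saddle point, judged by bond order? The two forming bonds have made 37% of their change in bond order at the transition state, on average: by that measure (under 40% early, over 60% late) it is early; where it lies on the way, in per cent of the stretch, is another measure.

And past the saddle point, what do C6-C5 and O3-C7 measure? Once 74% of the stretch of the path in which the bonds change lies behind, the electronic energy at B3LYP-D3(BJ)/def2-SVP in the gas phase has come to 3.5 kcal/mol above the complex of the two partners; C6-C5 measures 1.82 Å (bond order 0.79), O3-C7 measures 1.90 Å (0.63).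

From the point at 74% of that stretch the energy has 28.0 kcal/mol yet to fall to the minimum at the product end of the path. The step as a whole has a -24.5 kcal/mol reaction energy between the minima at the two ends of the path, in electronic energy at B3LYP-D3(BJ)/def2-SVP in the gas phase.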